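`C[C:6](=O)[N:7](C)[C:2](=O)[NH2:4]`

Start with the ring in which the bonds change: at the saddle point the reacting atoms C2, N4, C6 and N7 form a ring of four atoms, and the step around it is `C[C:6](=O)[N:7](C)[C:2](=O)[NH2:4]>>C[N:7]=[C:2]=O.C[C:6](=O)[NH2:4]`. The steps classed with this one are steps that start from one molecule, taken from a public data set and computed anew; they share one pattern of bonds with it: a carbon-nitrogen bond forms, two carbon-nitrogen bonds break and a carbon-nitrogen single bond becomes a double bond. In the steps of one class the same bonds change and the same ones share an atom; the members have at most 10 non-hydrogen atoms.

Notes on the molecules. The reactant `C[C:6](=O)[N:7](C)[C:2]([NH2:4])=O` is a urea with two different ends. One nitrogen, N7, carries three groups: a methyl group, the acetyl carbon C6 and the urea carbon C2. The other nitrogen, N4, is a terminal amino group with two hydrogens on it, and C2 is its one carbon neighbour. C2 is a carbonyl carbon, bonded to its oxygen, to N7 and to N4. C6 is a carbonyl carbon too, with its oxygen and a methyl group on it. Read along the chain, N4, C2, N7 and C6 are linked in that order, and the two ends of that chain are the pair that gets a new bond. C6-N4 forms. N7-C6 breaks and C2-N4 breaks. N7-C2 rises to a double bond. Two molecules come out: methyl isocyanate `C[N:7]=[C:2]=O`, where C2 bears double bonds to N7 and to its oxygen, and acetamide `C[C:6]([NH2:4])=O`, where C6 now holds N4 as its amino nitrogen.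

Both barriers count from the minimum at the reactant end of the path, at B3LYP-D3(BJ)/def2-SVP, with geometries and harmonic frequencies of that level, as an ideal gas at 298.15 K and 1 atm; in this class one molecule passes through the saddle point. A free energy of activation holds more than the electronic barrier: the changes in zero-point energy and thermal enthalpy, and the entropy change times minus the temperature. This step's barrier goes from 53.4 kcal/mol in electronic energy to 51.0 kcal/mol in free energy: by -2.4 kcal/mol. -0.7 kcal/mol is the entropy term by itself: translation and nearly all rotation of the single molecule carry through to the saddle point unchanged. 156 steps counted for the class: a median correction of -1.9 kcal/mol, four in five between -3.6 kcal/mol and -0.6 kcal/mol; this step's correction lies inside that range. On a further step of the class take 1.9 kcal/mol off the electronic barrier and keep a margin of 1.7 kcal/mol: that held in at least four of five counted steps. On this step the rule predicts 51.5 kcal/mol, the calculation finds 51.0 kcal/mol, 0.5 kcal/mol away, inside the margin.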